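Two drawn reactions lie in front of me, and I read them before anything else. The pentafluorophenyl member: `Fc1c(F)c(F)c([C:7]#[C:4][CH2:3][O:9][S:2]c2ccccc2)c(F)c1F>>Fc1c(F)c(F)c([C:7](=[C:4]=[CH2:3])[S@@:2](c2ccccc2)=[O:9])c(F)c1F`. The dimethoxymethyl member: `COC(OC)[C:7]#[C:4][CH2:3][O:9][S:2]c1ccccc1>>COC(OC)[C:7](=[C:4]=[CH2:3])[S@@:2](c1ccccc1)=[O:9]`.

I walk along the chain. C7 is the alkyne carbon that bears the varied group. C4 is its alkyne partner, and C3 is the methylene carbon next to C4. O9 sits on C3. S2 sits on O9 and carries a phenyl ring in both members. The one change stands on C7, an atom that gains a bond.

Now the bonds. C7-S2 forms. C3-O9 breaks. C4-C3 rises to a double bond, C7-C4 drops from a triple to a double bond, and O9-S2 gains double-bond character. The reacting atoms form a ring of five atoms at the transition state.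

The forecaster reasoned that sulfur would act as the nucleophilic end and C7 as the electrophilic one. It reasoned that a group pulling electron density out of the alkyne should ease the new bond. The forecaster expected the pentafluorophenyl ring to do this through conjugation with the alkyne. The same conjugation should stabilize the allene product, and that should bring the barrier down with it. The dimethoxymethyl group would offer no such conjugation to the developing allene. The forecaster expected the pentafluorophenyl member to have the lower barrier, by a clear margin.

The setting, unless another is named: electronic energy, ωB97M-V/def2-TZVP//B3LYP-D3(BJ)/def2-SVP, the gas phase, with a barrier measured from the minimum at the reactant end of the path. The blind forecast that the pentafluorophenyl member would have the lower barrier does not hold: the barrier in electronic energy above the minimum at the reactant end of the path at ωB97M-V/def2-TZVP//B3LYP-D3(BJ)/def2-SVP in the gas phase for the pentafluorophenyl member, 26.2 kcal/mol, is higher than that for the dimethoxymethyl member, 21.7 kcal/mol. Now the size of the gap. The blind forecast of 2.5 kcal/mol for the gap by which the pentafluorophenyl member would lie below the other, both barriers taken in electronic energy above the minimum at the reactant end of the path at ωB97M-V/def2-TZVP//B3LYP-D3(BJ)/def2-SVP in the gas phase, came out 7.0 kcal/mol too large. I set the two members side by side once more. From one to the other, the barrier in electronic energy above the minimum at the reactant end of the path at ωB97M-V/def2-TZVP//B3LYP-D3(BJ)/def2-SVP in the gas phase of the dimethoxymethyl member lies 4.5 kcal/mol below that of the pentafluorophenyl member.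

I go inside each transition state, one bond at a time. The charges are IAO charges and the bond orders are of Wiberg's kind, in the IAO basis, at B3LYP-D3(BJ)/def2-SVP. The change stands on C7, and I ask about C7-S2. The share of its change in bond order that C7-S2 has made at the transition state of the pentafluorophenyl member, 42%, is smaller than that at the transition state of the dimethoxymethyl member, 49%. Then I turn to the other end of the ring, to C3-O9. The share of its change in bond order that C3-O9 has made at the transition state of the pentafluorophenyl member, 61%, is larger than that at the transition state of the dimethoxymethyl member, 47%. I check the balance in one member. C7-S2 and C3-O9 are about equally far along at the transition state of the dimethoxymethyl member. Along the path, the transition state is central in both members.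

Next come the charges on two reacting atoms. At S2, the charge on S2 at the transition state of the pentafluorophenyl member, 0.74 e, and that at the transition state of the dimethoxymethyl member, 0.73 e, are about the same. At C3, the charge on C3 at the transition state of the pentafluorophenyl member, -0.17 e, is more negative than that at the transition state of the dimethoxymethyl member, -0.13 e.

Where does the step end? The reaction energy in electronic energy between the minima at the two ends of the path at ωB97M-V/def2-TZVP//B3LYP-D3(BJ)/def2-SVP in the gas phase for the pentafluorophenyl member, 2.4 kcal/mol, is higher than that for the dimethoxymethyl member, -2.6 kcal/mol. At this level, and measured from each reactant, the guess that the pentafluorophenyl allene would be the more stabilized product does not hold.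

Does the share of change in C3-O9 go along with the barrier here?

In this pair the lower barrier in electronic energy above the minimum at the reactant end of the path at ωB97M-V/def2-TZVP//B3LYP-D3(BJ)/def2-SVP in the gas phase goes with the smaller share of its change in bond order that C3-O9 has made at the transition state. By experiment this kind of rearrangement runs downhill, even where a calculation makes it uphill: in solution, propargylic sulfenates as a rule turn wholly into the allenyl sulfoxides.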